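The question: what does the step `CC[n:4]1[n:6][c:9](-c2ccc(Br)cc2)[o:1][c:3]1=O>>CC[N-:4][N+:6]#[C:9]c1ccc(Br)cc1.O=[C:3]=[O:1]` do to its atoms and bonds, and how does it stand within its class?

An ethyl group sits on N4, a para-bromophenyl group sits on C9, and C3 carries a carbonyl oxygen that bears no label. N6 stands between N4 and C9 and carries no substituent, while O1 stands between C9 and C3. The reactant `CCn1nc(-c2ccc(Br)cc2)oc1=O` is one neutral molecule, a five-membered ring of two nitrogens, two carbons and one oxygen.

As drawn, from left to right, this step is a loss of carbon dioxide from a 1,3,4-oxadiazol-2(3H)-one to a nitrile imine.

Two bonds break: C9-O1 and N4-C3. Both are ring bonds, and cutting them divides the ring atoms into two sets, N4, N6 and C9 in one and C3 and O1 in the other. No bond forms between atoms that were apart in the reactant. One product, `CC[N-:4][N+:6]#[C:9]c1ccc(Br)cc1`, is an open chain running from N4 through N6 to C9. It has a negative formal charge on N4 and a positive formal charge on N6, and the chain as a whole carries no net charge. C9-N6 is drawn as a triple bond in this product, and C9 has two bonded partners, N6 and the aryl ring. N4 also has two bonded partners, N6 and the ethyl group. The other product, `O=[C:3]=[O:1]`, is carbon dioxide, a separate neutral molecule built from C3, O1 and the carbonyl oxygen. C3-O1 rises to a double bond, and C3 is then bonded to its two oxygens alone.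

The geometries come from B3LYP-D3(BJ)/def2-SVP and stay the same at both levels; each reaction energy is taken between the separate, relaxed molecules of the two sides; electronic energies in the gas phase are used throughout. This step's reaction energy is 45.7 kcal/mol at B3LYP/def2-SVP and 49.9 kcal/mol at B3LYP-D3(BJ)/def2-SVP: a shift of +4.2 kcal/mol. Over 111 counted steps of this class, the shift has its median at +4.6 kcal/mol; +3.9 kcal/mol to +5.1 kcal/mol holds eight of ten; this step, one of those counted, lies inside that span. Given a further step of the class, the reaction energy at B3LYP-D3(BJ)/def2-SVP is estimated as the one at B3LYP/def2-SVP plus 4.6 kcal/mol, usually to within 0.7 kcal/mol, as far as that span reaches from the median; that margin is on the change of level alone. This step by the rule: 45.7 kcal/mol plus 4.6 kcal/mol comes to 50.3 kcal/mol, where B3LYP-D3(BJ)/def2-SVP gives 49.9 kcal/mol; the difference, 0.4 kcal/mol, is inside the margin.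

How often such an estimate holds was counted on some computed cases of the class; for further cases it may hold less often.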